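I start with what is drawn. The reactant is `C/[C:5]([CH:3]=[CH2:1])=[CH:9]\N`, an open chain of four reacting carbons, C1, C3, C5 and C9. C1 is a methylene end with nothing else on it. C3 bears one hydrogen. C5 carries a methyl group. C9 carries the amino group and one hydrogen. The product is `C[C:5]1=[CH:3][CH2:1][CH:9]1N`, a ring of four atoms with the same substituents on the same carbons.

Now the bonds. The two chain ends are unconnected in the reactant and joined in the product, so C9-C1 forms. C5-C9 drops to a single bond. C3-C1 drops to a single bond. C5-C3 rises to a double bond. Four bonds change, and the reacting atoms form a ring of four atoms at the transition state.

What would one expect from the structures alone? The forecaster reasoned that this is a ring closure through one cyclic transition state with no intermediate, so the path should run smoothly, with the new bond and the shift of the double bonds going along together. The forecaster thought that the small ring should lie well above the open chain in energy. It reasoned that the reverse opening would itself be demanding, so the forward barrier should be high. The forecaster judged that the amino group and the methyl group would change this picture only slightly. The forecaster concluded that, with the product so much above the reactant, the transition state should look like the ring and lie late.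

I need conventions now. For the energies, the level is B3LYP-D3(BJ)/def2-SVP in the gas phase and the energies are given in electronic energy, unless something else is named; a barrier is counted from the minimum at the reactant end of the path. For the bonds, the charges are IAO charges and the bond orders are of Wiberg's kind, in the IAO basis.

I walk the path from the reactant end. The thing to watch is the gap between the two chain ends. The calculation finds that 24% into the stretch of the path in which the bonds change, the electronic energy at B3LYP-D3(BJ)/def2-SVP in the gas phase stands at 24.5 kcal/mol above the minimum at the reactant end of the path; C9-C1 is 2.44 Å long (bond order 0.19).

Where is the top? The calculation places it plainly: the transition state lies at 57% of the stretch of the path in which the bonds change. How high is it? On the path's own surface the calculation gives a 35.9 kcal/mol barrier in electronic energy above the minimum at the reactant end of the path at B3LYP-D3(BJ)/def2-SVP in the gas phase. Beside it, on the same geometries, the calculation gives a 35.9 kcal/mol barrier in electronic energy above the minimum at the reactant end of the path at ωB97M-V/def2-TZVP//B3LYP-D3(BJ)/def2-SVP in the gas phase.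

I move past the top and look at the same contact again, on the product side. The calculation finds that 73% into the stretch of the path in which the bonds change, the electronic energy at B3LYP-D3(BJ)/def2-SVP in the gas phase stands at 32.3 kcal/mol above the minimum at the reactant end of the path; C9-C1 is 1.97 Å long (bond order 0.73).

I also want to know where the new bond passes the middle of its own change. By the calculation, C9-C1 reaches half of its change at 55% of the stretch of the path in which the bonds change.

Now I settle the accounts, one question at a time. On the height: the blind forecast of 41.0 kcal/mol for the barrier in electronic energy above the minimum at the reactant end of the path at B3LYP-D3(BJ)/def2-SVP in the gas phase came out 5.1 kcal/mol too high. On the place of the top: the blind forecast that the transition state would be late does not hold: judged by how far the bond changes have come, the transition state is central. On the course of the path: the forecast that the path would run in one stage holds: along the path the bonds change in one stage.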